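`CS[C@]1(C)C[C@H:5]2[N:6]=[N:1][C@@H:4]1[CH:8]=[N:7]2`

C4 and C5 are the two bridgeheads of the bicyclic reactant, and each carries one hydrogen. C4 is bonded to N1 of the azo bridge, to C8 of the imine unit and to the quaternary carbon that bears the methylthio group and a methyl group. C5 is bonded to N6 at the other end of the azo bridge, to N7 of the imine unit and to a methylene group. That methylene group links C5 to the same quaternary carbon, so the substituted carbon stands directly next to C4 and one atom away from C5. The reactant has its double bonds in the azo bridge, between N1 and N6, and in the imine unit, between C8 and N7. The reaction as drawn is `CS[C@]1(C)C[C@H:5]2[N:6]=[N:1][C@@H:4]1[CH:8]=[N:7]2>>CS[C@]1(C)C[CH:5]=[N:7][CH:8]=[CH:4]1.[N:1]#[N:6]`.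

The step drawn here, read from left to right, is a retro-Diels-Alder loss of dinitrogen from the bicyclic adduct of an azine and an alkene.

Read from the drawing, C4-N1 and N6-C5 break. N1-N6 rises to a triple bond. The two nitrogen atoms leave the molecule as `N#N`. The ring left behind, `CS[C@@]1(C)[CH:4]=[CH:8][N:7]=[CH:5]C1`, is six-membered. In that ring C4-C8 rises to a double bond. C5-N7 rises to a double bond as well, and N7-C8 drops to a single bond. The methylthio group, the methyl group and the methylene group stay on their carbons, and no hydrogen changes its place.

The forecaster reasoned that the great stability of dinitrogen would make the step strongly exothermic. It concluded that the transition state should be early, close to the reactant side. The forecaster thought that the azo bridge would leave the bicycle easily. It argued that the gain of conjugation in the new ring should lower the barrier further. The two breaking bonds were not expected to be equivalent. The forecaster reasoned that C4 should profit from its bond to the carbon end of the imine. It expected radical or carbanionic character at C4 to spread across the carbon-nitrogen double bond into N7. It expected electron density at C5 to spread less well from the nitrogen end of the imine. The forecaster concluded that C4-N1 should change before N6-C5. It reasoned that nothing else should happen in the step, and it pictured a single stage through one transition state with no intermediate.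

For the path itself, what follows is electronic energy at B3LYP-D3(BJ)/def2-SVP in the gas phase wherever nothing else is named, with each barrier counted from the minimum at the reactant end of the path. Along it, by bond order is meant the Wiberg bond order in the IAO basis, by charge the IAO charge. Two things deserve attention on the way: the energy, and what remains of the two bonds to the azo bridge.

Where does the saddle point lie? The transition state comes at 25% of the stretch of the path in which the bonds change. In the calculation, at 25% of the stretch of the path in which the bonds change the electronic energy at B3LYP-D3(BJ)/def2-SVP in the gas phase is 6.4 kcal/mol above the minimum at the reactant end of the path, with C4-N1 at 1.86 Å (bond order 0.56), N6-C5 at 1.77 Å (0.61). On the position of the saddle point, the blind forecast that the transition state would be early holds: judged by how far the bond changes have come, the transition state is early.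

How high is the climb to that saddle point? The calculation puts it at a barrier of 6.4 kcal/mol in electronic energy above the minimum at the reactant end of the path at B3LYP-D3(BJ)/def2-SVP in the gas phase. Beside it stands a barrier of 9.8 kcal/mol in electronic energy above the minimum at the reactant end of the path at ωB97M-V/def2-TZVP//B3LYP-D3(BJ)/def2-SVP in the gas phase. Concerning the height, the blind forecast of 22.0 kcal/mol for the barrier in electronic energy above the minimum at the reactant end of the path at B3LYP-D3(BJ)/def2-SVP in the gas phase lies 15.6 kcal/mol over the calculated value.

How do the two bonds to the bridge progress along this stretch? C4-N1 is half changed at 32% of the stretch of the path in which the bonds change, and N6-C5 is half changed at 36% of that stretch. As to the sequence, the blind forecast that C4-N1 would change before N6-C5 along the path stays open: the calculation does not settle it. The forecast that the path would run in one stage holds: along the path the bonds change in one stage.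

Past the saddle point, the next place to look is a point where little of the drawn bridge attachment can be read from the same two lengths and bond orders. At 76% of the stretch of the path in which the bonds change the electronic energy at B3LYP-D3(BJ)/def2-SVP in the gas phase is 15.8 kcal/mol below the minimum at the reactant end of the path, with C4-N1 at 2.33 Å (bond order 0.10), N6-C5 at 2.29 Å (0.11). At 76% of that stretch the path is not yet at its end: the energy there lies 21.6 kcal/mol above the minimum at the product end of the path. The step has a reaction energy of -37.4 kcal/mol in electronic energy between the minima at the two ends of the path at B3LYP-D3(BJ)/def2-SVP in the gas phase.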